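In the nitrone `C/[N+:2]([O-:4])=[CH:5]/C#N`, N2 carries a methyl group and the oxygen O4, and it is double-bonded to C5, which bears one hydrogen and a cyano group. N2 has a formal positive charge and O4 a formal negative charge. In the nitrile `CS(=O)(=O)[C:1]#[N:7]`, C1 is triple-bonded to N7 and carries a methylsulfonyl group through sulfur. N7 is a terminal atom. The product is `CS(=O)(=O)[C:1]1=[N:7][C@@H:5](C#N)[N:2](C)[O:4]1`. The step drawn here, read from left to right, is a 1,3-dipolar cycloaddition of a nitrone to a nitrile. The two new bonds are C5-N7 and O4-C1. They close a five-membered ring of C1, N7, C5, N2 and O4, which holds one oxygen, two nitrogens and two carbons. The drawing shows no connection between two atoms lost. C5-N2 drops to a single bond. N7-C1, triple in the nitrile, is a double bond in the product, the one double bond of the ring. The formal charges on N2 and O4 are absent from the product. C5 has four different substituents in the product, namely hydrogen, the cyano group, N2 and N7, and it is a stereocentre, drawn with one configuration. C1 stands between O4 and N7 and bears the methylsulfonyl group. Both levels are run on one set of geometries, from B3LYP-D3(BJ)/def2-SVP; reaction energies are differences between the separate, relaxed molecules of the two sides; the comparison is of electronic energies in the gas phase. At B3LYP-D3(BJ)/def2-SVP this step's reaction energy is -26.2 kcal/mol; at B3LYP-D3(BJ)/def2-TZVP it is -19.7 kcal/mol, a shift of +6.5 kcal/mol. In this class, with 67 steps counted, the same change of level shifts the reaction energy by +7.3 kcal/mol in the median, by +6.0 kcal/mol to +8.2 kcal/mol in eight of ten; this step, one of those counted, lies inside that span. As to a further step of the class, add 7.3 kcal/mol to the value at B3LYP-D3(BJ)/def2-SVP, and the result estimates that step's reaction energy at B3LYP-D3(BJ)/def2-TZVP, allowing 1.3 kcal/mol (how far that span reaches from its median); that margin is on the change of level alone. For this step the rule yields -26.2 kcal/mol plus 7.3 kcal/mol, that is -18.9 kcal/mol, against -19.7 kcal/mol at B3LYP-D3(BJ)/def2-TZVP; the difference, 0.8 kcal/mol, is inside the margin.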